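The left side, `C1CC([N+:1]([CH-:4][CH:9]=[CH2:3])=[CH2:5])C1`, has two bare methylene ends, C5 and C3, with no substituent on either. C5 is double-bonded to N1, which carries the cyclobutyl group and the formal plus charge. C3 is double-bonded to C9, and C9 stands on C4, a carbon with one hydrogen and the formal minus charge. The right side, `C1CC([N:1]2[CH:4]=[CH:9][CH2:3][CH2:5]2)C1`, is a neutral molecule: a five-membered ring with one nitrogen and one carbon-carbon double bond. The step drawn here, read from left to right, is a 1,5-electrocyclisation of a C-vinyl azomethine ylide. C5-C3 is the one new bond, joining the two methylene ends. No atom pair bonded on the left comes apart on the right. N1-C5 drops to a single bond, C9-C3 drops to a single bond, and C4-C9 rises to a double bond. The formal charges on N1 and C4 are gone on the product side, where N1 is a neutral amine nitrogen and C4 is an alkene carbon bonded to it. Both reaction energies are differences between the reactant and the product, each at its lowest located minimum, product side less reactant side; everything here is at B3LYP-D3(BJ)/def2-SVP in the gas phase, the geometries and harmonic frequencies too; in this class one molecule becomes another; 298.15 K, every species an ideal gas at 1 atm. The electronic reaction energy of this step, -37.4 kcal/mol, becomes -34.6 kcal/mol in free energy: the correction amounts to +2.8 kcal/mol. The number of molecules stays the same, so translation and nearly all rotation carry over: the entropy term alone comes to +1.7 kcal/mol; zero-point energy and thermal enthalpy make up the other +1.1 kcal/mol of the correction. Whatever the class, over 14,077 computed steps in which one molecule becomes another, the largest with 26 non-hydrogen atoms, the median of the corrections is 0.0 kcal/mol and four in five fall between -1.7 kcal/mol and +2.8 kcal/mol; a step of an unknown class can go by its electronic reaction energy alone, give or take 2.8 kcal/mol. Among 124 counted steps of this class the median correction is +2.7 kcal/mol; +2.1 kcal/mol to +3.2 kcal/mol holds four in five; the step told here stands inside that range. For a further step of the class: add 2.7 kcal/mol to its electronic reaction energy to obtain the one in free energy; margin 0.6 kcal/mol, that range's farthest reach from its median; it is the correction's spread that the margin measures: how accurate the reaction energy is at this level is another matter. Worked on this step, the rule by the count of molecules keeps -37.4 kcal/mol; computed: -34.6 kcal/mol; 2.8 kcal/mol apart, inside the count's margin of 2.8 kcal/mol. By the class's rule the estimate is -37.4 kcal/mol plus 2.7 kcal/mol, or -34.7 kcal/mol: a gap of 0.1 kcal/mol to the computed -34.6 kcal/mol, inside that rule's margin of 0.6 kcal/mol; here the class's rule comes nearer.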